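For the step `CC(=O)[C:9]#[N+:2][O-:1].CO[C@@H](C)[CH:6]=[O:4]>>CO[C@@H](C)[C@H:6]1[O:1][N:2]=[C:9](C(C)=O)[O:4]1`, which bonds change, what barrier does the calculation give, how does that barrier stand within its class, and what margin belongs to a further step of the class?

The step drawn here, read from left to right, is a 1,3-dipolar cycloaddition of a nitrile oxide to a carbonyl group.

Two bonds have to be made, C9-O4 and O1-C6, and no bond has to break. The new bond C9-O4 joins the nitrile carbon to the carbonyl oxygen, and O1-C6 joins the oxygen of the nitrile oxide to the carbonyl carbon. C9-N2, a triple bond in the nitrile oxide `CC(=O)[C:9]#[N+:2][O-:1]`, is a double bond in the product. O4-C6, the carbonyl double bond of the aldehyde `CO[C@@H](C)[CH:6]=[O:4]`, drops to a single bond. The nitrile oxide carries formal charges, plus on N2 and minus on O1, and its carbon C9 bears an acetyl group. The carbonyl carbon C6 of the aldehyde bears one hydrogen and a stereocentre that holds a methoxy group, a methyl group and a hydrogen. The product `CO[C@@H](C)[C@H:6]1[O:1][N:2]=[C:9](C(C)=O)[O:4]1` has a ring that runs C6, O1, N2, C9, O4 and back to C6, with neither formal charge left. C6 now holds the two ring oxygens O1 and O4 and is a stereocentre of its own.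

A barrier is counted from the separated molecules; nothing was optimised in a solvent model: the gas-phase geometries are kept, and the energy in such a model is computed on them as they are; the level is B3LYP-D3(BJ)/def2-SVP throughout, and the kind of energy is electronic. For this step the calculation gives a barrier of 7.9 kcal/mol in the gas phase and of 11.4 kcal/mol in a conductor-like polarizable continuum model of acetonitrile; that makes a shift of +3.5 kcal/mol. Among the steps counted for the class, 72 in all, the barrier shifts by a median of +2.8 kcal/mol, in eight of ten steps by +2.3 kcal/mol to +3.5 kcal/mol; this step, itself counted, lies at the upper edge of that span. If a further step of this class is in question, its barrier in the gas phase plus 2.8 kcal/mol stands for the one in the conductor-like model of acetonitrile; the margin that goes with the estimate is 0.7 kcal/mol, the span's greatest distance from the median; the margin is as wide as the shift scatters in the class and says nothing of a model's accuracy. Worked through for this step, 7.9 kcal/mol plus 2.8 kcal/mol equals 10.7 kcal/mol; in the conductor-like model of acetonitrile the calculation finds 11.4 kcal/mol; the gap, 0.7 kcal/mol, lies inside the margin; had nothing been added, 3.5 kcal/mol would lie between the two.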